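`COC(=O)[C:3]1=[C:2](c2ccc(F)cc2)[N:4](C)[C:1](=[O:5])[C:6]1=[O:8]`

C1 bears O5 as a carbonyl group and has N4 and C6 as its ring neighbours. N4 carries a methyl group, and C2 beside it carries the fluorophenyl ring. C6 is a second carbonyl carbon, bearing O8, and C3 beside it carries the ester group. What does the step do to these atoms? As drawn, it is `COC(=O)[C:3]1=[C:2](c2ccc(F)cc2)[N:4](C)[C:1](=[O:5])[C:6]1=[O:8]>>COC(=O)[C:3](/[C:2](c1ccc(F)cc1)=[N:4]/C)=[C:6]=[O:8].[C-:1]#[O+:5]`.

As drawn, from left to right, this step is a loss of carbon monoxide from a pyrrole-2,3-dione to an imidoylketene.

Two bonds break, N4-C1 and C1-C6, and C1 leaves with O5. Across the rest of the chain, N4-C2 rises to a double bond, C3-C2 drops to a single bond and C6-C3 rises to a double bond.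

What could be judged from the drawing alone? The forecaster pictured a single departure in which C1-C6 loosens ahead of N4-C1. It reasoned that the ester group on C3 would stabilise the charge developing at C6. The forecaster expected the lone pair on N4 to assist the cleavage of N4-C1. For the energy balance, the forecaster reasoned that the two lost bonds at C1 would be set against the triple bond of carbon monoxide and the new cumulated double bond. It argued that separating the two adjacent carbonyl dipoles would bring some relief. The forecaster thought the ketene would be a costly place to end, and it expected the balance to leave the products above the reactant.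

Before any figure, what exactly is being counted? Unless something else is named, an energy here is an electronic energy at ωB97M-V/def2-TZVP on geometries from B3LYP-D3(BJ)/def2-SVP in the gas phase, and a barrier is counted from the reactant at its lowest located minimum.

How high, then, is the saddle point? The calculation finds a 42.8 kcal/mol barrier in electronic energy above the reactant at its lowest located minimum at ωB97M-V/def2-TZVP//B3LYP-D3(BJ)/def2-SVP in the gas phase. The blind forecast of 36.0 kcal/mol for the barrier in electronic energy above the reactant at its lowest located minimum at ωB97M-V/def2-TZVP//B3LYP-D3(BJ)/def2-SVP in the gas phase lies 6.8 kcal/mol under the calculated value.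

Does the count depend on where it starts? The minimum at the reactant end of the path is a starting point of its own, and from it the climb comes to a 42.8 kcal/mol barrier in electronic energy above the minimum at the reactant end of the path at ωB97M-V/def2-TZVP//B3LYP-D3(BJ)/def2-SVP in the gas phase.

Does the figure survive a change of level on the same structures? On the geometries optimised at B3LYP-D3(BJ)/def2-SVP, the saddle point's and those of the minima on both sides, the barrier in electronic energy above the reactant at its lowest located minimum in the gas phase comes to 46.0 kcal/mol at B3LYP-D3(BJ)/def2-SVP, 43.4 kcal/mol at B3LYP-D3(BJ)/6-31G(d), 45.0 kcal/mol at M06-2X/6-31G(d) and 42.8 kcal/mol at ωB97M-V/def2-TZVP. Taking the changes one at a time, going from B3LYP-D3(BJ)/def2-SVP to B3LYP-D3(BJ)/6-31G(d)//B3LYP-D3(BJ)/def2-SVP, in electronic energy in the gas phase, lowers the barrier, counted from the reactant at its lowest located minimum, by 2.6 kcal/mol. In the same way, going from B3LYP-D3(BJ)/def2-SVP to M06-2X/6-31G(d)//B3LYP-D3(BJ)/def2-SVP, in electronic energy in the gas phase, moves the barrier, counted from the reactant at its lowest located minimum, by 1.0 kcal/mol, which counts as about the same.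

What does a surrounding continuum do to the count? Going from the gas phase to a conductor-like polarizable continuum model of toluene at B3LYP-D3(BJ)/def2-SVP, in electronic energy, raises the barrier, counted from the reactant at its lowest located minimum, by 3.0 kcal/mol. Beside that, going from the gas phase to the SMD (solvation model based on density) continuum model of toluene at B3LYP-D3(BJ)/def2-SVP, in electronic energy, raises the barrier, counted from the reactant at its lowest located minimum, by 4.6 kcal/mol. Turning to a second solvent, going from the gas phase to a conductor-like polarizable continuum model of acetonitrile at B3LYP-D3(BJ)/def2-SVP, in electronic energy, raises the barrier, counted from the reactant at its lowest located minimum, by 5.5 kcal/mol. Beside that too, going from the gas phase to the SMD (solvation model based on density) continuum model of acetonitrile at B3LYP-D3(BJ)/def2-SVP, in electronic energy, raises the barrier, counted from the reactant at its lowest located minimum, by 7.1 kcal/mol.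

Where does the step lead? The path ends with a 26.6 kcal/mol reaction energy in electronic energy between the minima at the two ends of the path at ωB97M-V/def2-TZVP//B3LYP-D3(BJ)/def2-SVP in the gas phase. The same ends show a 36.4 kcal/mol reaction energy in electronic energy between the minima at the two ends of the path at B3LYP-D3(BJ)/def2-SVP in the gas phase. The two sides show a 29.1 kcal/mol reaction energy in electronic energy between the separate, relaxed molecules of the two sides at ωB97M-V/def2-TZVP//B3LYP-D3(BJ)/def2-SVP in the gas phase. The blind forecast of 12.0 kcal/mol for the reaction energy in electronic energy between the separate, relaxed molecules of the two sides at ωB97M-V/def2-TZVP//B3LYP-D3(BJ)/def2-SVP in the gas phase lies 17.1 kcal/mol under the calculated value.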